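What the forecaster could see was the structures, the bonds that change, the level and the medium, and nothing of what the calculation gave: no energy, no distance, no bond order and no charge. The reaction as drawn is `CC[S@:4]([CH2:5][CH3:1])=[N:7]S(=O)(=O)c1cccc(Cl)c1>>[CH2:1]=[CH2:5].CC[S:4][NH:7]S(=O)(=O)c1cccc(Cl)c1`. In the reactant, S4 carries two ethyl groups and a double bond to N7, and one of those ethyl groups is the chain of C5 and C1, with H1 on C1. N7 bears a sulfonyl group, and the sulfonyl group bears an aryl ring with a chlorine in the meta position. On the right of the arrow, the former H1 sits on N7, and S4 keeps the other ethyl group and its link to N7. C1 and C5 leave as the alkene. H1-N7 forms, H1-C1 breaks, C5-S4 breaks, S4-N7 drops to a single bond, and C1-C5 rises to a double bond.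

As drawn, from left to right, this step is a syn elimination of a sulfilimine over five centres, the nitrogen taking the beta hydrogen, giving an alkene and a sulfenamide.

The forecaster pictured N7 as an internal base that would pluck H1 from C1. It reasoned that the sulfonyl group should weaken that base. The forecaster also thought, mistakenly, that the same group should stabilise a charge on nitrogen in the product, where that nitrogen is in fact neutral, and it concluded that the hydrogen transfer would not be the hardest part. The meta chlorine was thought to reinforce this slightly. The forecaster argued that the sulfur fragment would depart as a neutral sulfenamide, and it reasoned that no charge separation should develop. The forecaster concluded that this would keep the barrier in check. For the saddle point, the forecaster expected C5-S4 to be well on its way to breaking. H1 would stand roughly midway between C1 and N7. The forecaster expected C1-C5 to be only partly developed toward a double bond. It reasoned that bond making and bond breaking would be balanced, and it judged that the transition state should be central.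

Geometry is the place to begin. The optimised structure on the reactant side has an H1-C1 distance of 1.10 Å at the reactant end of the path and a C5-S4 distance of 1.83 Å. For the bond that H1 makes to nitrogen, the calculation has an H1-N7 distance of 1.02 Å at the product end of the path. How far apart do the atoms stand at the saddle point? Around the travelling hydrogen, the transition state has an H1-C1 distance of 1.30 Å at the transition state and an H1-N7 distance of 1.41 Å. The forecast of 1.35 Å for H1-N7 turned out 0.06 Å too short, which counts as a hit. The carbon-sulfur bond stands at a C5-S4 distance of 2.42 Å. The forecast of 2.35 Å for C5-S4 turned out 0.07 Å too short, which counts as a hit.

Distances can be set beside bond orders. By bond order is meant the Wiberg bond order in the IAO basis, by charge the IAO charge, at B3LYP-D3(BJ)/def2-SVP. Around H1, the saddle point shows a bond order of 0.52 for H1-C1 at the transition state and a bond order of 0.37 for H1-N7. Two of the remaining bonds show a bond order of 0.42 for C5-S4 and a bond order of 1.38 for C1-C5. How far has each bond come? H1-C1 has made 46% of its change in bond order, and H1-N7 has made 43% of its change in bond order. At the transition state, H1-C1 and H1-N7 are about equally far along, and along the path H1-C1 and H1-N7 change together. C5-S4 has made 54% of its change in bond order at the transition state. On average the three forming and breaking bonds stand at 48% of their change in bond order. The path has a single stage. The blind forecast that the transition state would be central holds: the transition state is central.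

What remains is the energy of the step. Here the level is ωB97M-V/def2-TZVP//B3LYP-D3(BJ)/def2-SVP in the gas phase, energies are told in free energy (low modes after Grimme, 1 M) and a barrier is measured from the minimum at the reactant end of the path, save where something else is named. The balance between the two sides is a reaction energy of 0.4 kcal/mol in free energy (low modes after Grimme, 1 M) between the minima at the two ends of the path at ωB97M-V/def2-TZVP//B3LYP-D3(BJ)/def2-SVP in the gas phase. As for the climb itself, on the geometries optimised at B3LYP-D3(BJ)/def2-SVP, the saddle point's and those of the minima on both sides, the barrier in free energy (low modes after Grimme, 1 M) above the minimum at the reactant end of the path in the gas phase comes to 20.2 kcal/mol at B3LYP-D3(BJ)/def2-SVP, 26.4 kcal/mol at M06-2X/6-311+G(d,p), 28.0 kcal/mol at M06-2X/6-31G(d), 28.1 kcal/mol at PBE0-D3(BJ)/def2-TZVP and 31.9 kcal/mol at ωB97M-V/def2-TZVP. The blind forecast of 27.0 kcal/mol for the barrier in free energy (low modes after Grimme, 1 M) above the minimum at the reactant end of the path at ωB97M-V/def2-TZVP//B3LYP-D3(BJ)/def2-SVP in the gas phase turned out 4.9 kcal/mol too low.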